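Look first at the groups on the reacting atoms in `[CH3:6][OH:4].C/[N:7]=[CH:3]/CCC#N>>[CH2:6]=[O:4].C[NH:7][CH2:3]CCC#N`.

The step drawn here, read from left to right, is an uncatalysed transfer of two hydrogens from an alcohol to an imine.

What sits on C6? In methanol, `[CH3:6][OH:4]`, C6 carries three hydrogens, H6 among them, and the oxygen O4, which bears H4. And what sits at the double bond of the imine, `C/[N:7]=[CH:3]/CCC#N`? N7 bears a methyl group, while C3 bears one hydrogen and a chain of two methylene groups ending in a cyano group. Which bonds change? H6-C6 breaks and H6-C3 forms; O4-H4 breaks and H4-N7 forms. C6-O4 rises to a double bond, and C3-N7 drops to a single bond. What do you end with? You have formaldehyde, `[CH2:6]=[O:4]`, and the amine `C[NH:7][CH2:3]CCC#N`, whose N7 now bears the former H4 and whose C3 now bears the former H6.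

Gas phase, electronic energies, barriers from the separated molecules; the geometries come from B3LYP-D3(BJ)/def2-SVP.

The barrier of this step: 20.8 kcal/mol at B3LYP-D3(BJ)/def2-SVP; 25.5 kcal/mol at B3LYP-D3(BJ)/def2-TZVP; the move, +4.7 kcal/mol.

For that change the class's median is +5.8 kcal/mol over 92 steps computed alike; eight of ten lie between +5.0 kcal/mol and +6.7 kcal/mol; this step lies under the lower end of that span.

For a next step of this class computed alike: add the class's median to the barrier at B3LYP-D3(BJ)/def2-SVP and allow for 0.9 kcal/mol: in eight of ten or more of these steps the sum lay that near the barrier at B3LYP-D3(BJ)/def2-TZVP.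

This step's own two misses: 4.7 kcal/mol with nothing added, 1.1 kcal/mol with the median added (26.6 kcal/mol against 25.5 kcal/mol); the second is outside the allowance.

This step is one of the 92 steps counted.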